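Which way round does the aryl azide `[N-:7]=[N+:2]=[N:5]c1cccc(Cl)c1` add across the alkene `[CH2:6]=[C:8](C)C`, and what barrier does each orientation have?

The answer starts from the groups on the reacting atoms. In the azide, N5 carries the chlorophenyl ring, with its chlorine meta to N5. N2 is the central nitrogen, bonded to N5 and N7, and the terminal N7 carries no substituent. In the alkene, C8 carries two methyl groups and C6 is the bare methylene end.

Each end of the azide must bond to one end of the alkene, and two bonds form on each path. That allows two pairings. The substituted carbon at substituted nitrogen path is `Clc1cccc([N:5]=[N+:2]=[N-:7])c1.C[C:8](C)=[CH2:6]>>C[C:8]1(C)[N:5](c2cccc(Cl)c2)[N:2]=[N:7][CH2:6]1`. Here N5-C8 forms and N7-C6 forms, giving `CC1(C)CN=NN1c1cccc(Cl)c1`. The substituted carbon at terminal nitrogen path is `Clc1cccc([N:5]=[N+:2]=[N-:7])c1.C[C:8](C)=[CH2:6]>>C[C:8]1(C)[N:7]=[N:2][N:5](c2cccc(Cl)c2)[CH2:6]1`. Here N5-C6 forms and N7-C8 forms, giving `C[C:8]1(C)[CH2:6][N:5](c2cccc(Cl)c2)[N:2]=[N:7]1`. Each product is a five-membered ring. On both paths the carbon-carbon double bond drops to a single bond, and so does the double bond between N5 and N2 as drawn.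

From the structures alone the forecaster reasoned that the alkene would be the electron-rich partner with its nucleophilic end at C6. The forecaster thought that the azide would accept electrons mainly at the terminal N7. It expected the bond between C6 and N7 to lead, with partial positive character at C8 stabilized by the two methyl groups. The rival pairing should put the leading bond on the less nucleophilic carbon, and it would set the positive character at C8 against the nitrogen least able to accept it. The forecaster expected that the substituted carbon at substituted nitrogen path would have the lower barrier, and it guessed a definite gap between the two paths.

What follows is electronic energy at ωB97M-V/def2-TZVP on geometries from B3LYP-D3(BJ)/def2-SVP in the gas phase wherever nothing else is named, with each barrier counted from the separated molecules. The blind forecast that the substituted carbon at substituted nitrogen path would have the lower barrier holds: the barrier in electronic energy above the separated molecules at ωB97M-V/def2-TZVP//B3LYP-D3(BJ)/def2-SVP in the gas phase on the substituted carbon at substituted nitrogen path, 19.7 kcal/mol, is lower than that on the substituted carbon at terminal nitrogen path, 21.2 kcal/mol. On the size of the separation, the blind forecast of 3.0 kcal/mol for the gap by which the substituted carbon at substituted nitrogen path would lie below the other, both barriers taken in electronic energy above the separated molecules at ωB97M-V/def2-TZVP//B3LYP-D3(BJ)/def2-SVP in the gas phase, came out 1.5 kcal/mol too large, which counts as a hit. In the calculation, the barrier in electronic energy above the separated molecules at ωB97M-V/def2-TZVP//B3LYP-D3(BJ)/def2-SVP in the gas phase of the substituted carbon at substituted nitrogen path lies 1.5 kcal/mol below that of the substituted carbon at terminal nitrogen path. The substituted carbon at substituted nitrogen path is favoured over the substituted carbon at terminal nitrogen path, of the paths computed.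

What do the two transition states look like? On each path the reacting atoms form a ring of five atoms. The bond orders are of Wiberg's kind, in the IAO basis, at B3LYP-D3(BJ)/def2-SVP. The transition state is early in both paths.

The new bonds of each path come next. N5-C8 has made 28% of its change in bond order at the transition state of the substituted carbon at substituted nitrogen path, and N7-C6 has made 41% of its change in bond order. The rival transition state has its own pair of values: N5-C6 has made 32% of its change in bond order at the transition state of the substituted carbon at terminal nitrogen path, and N7-C8 has made 36% of its change in bond order.

How far have the two bonds come overall on each path? The mean share of their change in bond order that the two forming bonds have made at the transition state of the substituted carbon at terminal nitrogen path, 34%, and that at the transition state of the substituted carbon at substituted nitrogen path, 34%, are about the same.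

And how evenly do the two bonds form? The synchronicity at the transition state of the substituted carbon at substituted nitrogen path, 0.81, is smaller than that at the transition state of the substituted carbon at terminal nitrogen path, 0.95.

The two products remain to be compared. The reaction energy in electronic energy between the separate, relaxed molecules of the two sides at ωB97M-V/def2-TZVP//B3LYP-D3(BJ)/def2-SVP in the gas phase on the substituted carbon at terminal nitrogen path, -32.3 kcal/mol, is lower than that on the substituted carbon at substituted nitrogen path, -28.8 kcal/mol.

A second pair of barriers completes the answer. The barrier in electronic energy above the separated molecules at B3LYP-D3(BJ)/def2-SVP in the gas phase on the substituted carbon at substituted nitrogen path, 13.0 kcal/mol, is lower than that on the substituted carbon at terminal nitrogen path, 14.8 kcal/mol.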